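Six atoms form the ring in which the bonds change. Take nothing on trust and read them off the drawing: `CC(=O)c1ccc([C@H:2]2[CH:4]=[CH:7][CH2:3][O:8][S@:1]2=O)cc1>>CC(=O)c1ccc(/[CH:2]=[CH:4]/[CH:7]=[CH2:3])cc1.O=[S:1]=[O:8]`. The step drawn here, read from left to right, is a retro-hetero-Diels-Alder loss of sulfur dioxide from a sultine to a diene.

Go round the ring atom by atom. S1 carries an exocyclic oxygen and is joined to C2 and to O8. C2 holds a hydrogen and the benzene ring with its acetyl group. C4 and C7 share the double bond of the ring. C3 is a methylene group, joined to C7 and to O8. From S1 through C2, C4, C7, C3 and O8 the chain comes back to S1, and that makes six.

Now the right-hand side, where two molecules stand in place of one. Every ring atom appears there again, so nothing goes missing. C2-S1 breaks and C3-O8 breaks. The drawing marks no new link between atoms that were apart. C2-C4 rises to a double bond, C7-C3 rises to a double bond, and C4-C7 drops to a single bond. O8-S1 rises to a double bond, and the exocyclic oxygen stays on S1. As drawn, C2 keeps its benzene ring and stands at one terminus of the diene, while C3 becomes the methylene end at the other. The acetyl group takes part in none of these changes.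

Distances and energies need a stated footing. The charges are IAO charges and the bond orders are of Wiberg's kind, in the IAO basis. The level is B3LYP-D3(BJ)/def2-SVP in the gas phase and the energies are given in electronic energy, unless something else is named; a barrier is counted from the minimum at the reactant end of the path.

A sceptic starts with the two bonds that break. How long are C2-S1 and C3-O8 on the climb, and what bond orders do they carry? 25% into the stretch of the path in which the bonds change, the electronic energy at B3LYP-D3(BJ)/def2-SVP in the gas phase stands at 7.1 kcal/mol above the minimum at the reactant end of the path; C2-S1 is 2.14 Å long (bond order 0.61), C3-O8 is 1.47 Å long (0.89).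

Where does the transition state lie? The transition state lies at 53% of the stretch of the path in which the bonds change, and judged by how far the bond changes have come, the transition state is central.

How high does it stand? The climb comes out as a barrier of 18.1 kcal/mol in electronic energy above the minimum at the reactant end of the path at B3LYP-D3(BJ)/def2-SVP in the gas phase. Beside it stands a barrier of 23.9 kcal/mol in electronic energy above the minimum at the reactant end of the path at ωB97M-V/def2-TZVP//B3LYP-D3(BJ)/def2-SVP in the gas phase.

Back to the atoms themselves: what do C2-S1 and C3-O8 measure at that transition state? 53% into the stretch of the path in which the bonds change, the electronic energy at B3LYP-D3(BJ)/def2-SVP in the gas phase stands at 18.1 kcal/mol above the minimum at the reactant end of the path; C2-S1 is 2.38 Å long (bond order 0.34), C3-O8 is 1.89 Å long (0.46). At 53% of that stretch the path is not yet at its end: the energy there lies 12.2 kcal/mol above the minimum at the product end of the path. The calculation gives a reaction energy in electronic energy between the minima at the two ends of the path at B3LYP-D3(BJ)/def2-SVP in the gas phase that comes to 5.9 kcal/mol.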